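Notes to self on a pair of ring closures. Groups first, straight from the drawing: `C/[N+:9]([CH2-:7])=[CH:10]\[C:8](C)=[O:2].FC(F)(F)[C:3]#[CH:1]>>C[N:9]1[CH2:7][C:3](C(F)(F)F)=[CH:1][C@@H:10]1[C:8](C)=[O:2]`. In `[CH2-:7]/[N+:9](C)=[CH:10]/[C:8](C)=[O:2]`, N9 carries a methyl group and the methylene end C7, and the other end, C10, carries the acetyl group with C8 as its carbonyl carbon. The alkyne `[CH:1]#[C:3]C(F)(F)F` has a hydrogen on C1 and the trifluoromethyl group on C3. In the other member the alkyne is `[CH:1]#[C:3]C(C)C`, with an isopropyl group on C3 and everything else unchanged. The bonds to form are C7-C3 and C10-C1. The varied group sits directly on C3, an atom that gains a bond. The product `CC(=O)[C@H]1C=C(C(F)(F)F)CN1C` has a five-membered ring holding one nitrogen.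

The forecaster reasoned that the acetyl group would pull down the occupied frontier orbital of its molecule. It expected such a partner to react best with an alkyne whose empty frontier orbital is low. The forecaster thought that a trifluoromethyl group on C3 would lower that empty orbital and make the alkyne easier to bend. An isopropyl group should leave the orbital high, and it should also get in the way of the forming C7-C3 bond. The forecaster expected the trifluoromethyl member to have the lower barrier, and it guessed the size of the gap.

The setting, unless another is named: electronic energy, ωB97M-V/def2-TZVP//B3LYP-D3(BJ)/def2-SVP, the gas phase, with a barrier measured from the separated molecules. The order of the two barriers: the blind forecast that the trifluoromethyl member would have the lower barrier holds: the barrier in electronic energy above the separated molecules at ωB97M-V/def2-TZVP//B3LYP-D3(BJ)/def2-SVP in the gas phase for the trifluoromethyl member, -1.6 kcal/mol, is lower than that for the isopropyl member, 5.7 kcal/mol. The blind forecast of 4.0 kcal/mol for the gap by which the trifluoromethyl member would lie below the other, both barriers taken in electronic energy above the separated molecules at ωB97M-V/def2-TZVP//B3LYP-D3(BJ)/def2-SVP in the gas phase, came out 3.3 kcal/mol too small. Between the two members, the barrier in electronic energy above the separated molecules at ωB97M-V/def2-TZVP//B3LYP-D3(BJ)/def2-SVP in the gas phase of the isopropyl member lies 7.3 kcal/mol above that of the trifluoromethyl member.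

Now the transition states. The varied group sits on C3. The next bond to ask about is C7-C3. C7-C3 at the transition state of the isopropyl member, 2.30 Å, is shorter than that bond at the transition state of the trifluoromethyl member, 2.41 Å. The bond orders are of Wiberg's kind, in the IAO basis, at B3LYP-D3(BJ)/def2-SVP. For the same bond, the share of its change in bond order that C7-C3 has made at the transition state of the isopropyl member, 27%, is larger than that at the transition state of the trifluoromethyl member, 20%.

C1 is the neighbour of C3, and it takes the other new bond, C10-C1. C10-C1 at the transition state of the trifluoromethyl member, 2.52 Å, is longer than that bond at the transition state of the isopropyl member, 2.47 Å. In bond order, the share of its change in bond order that C10-C1 has made at the transition state of the trifluoromethyl member, 19%, and that at the transition state of the isopropyl member, 22%, are about the same.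

Within the trifluoromethyl member, C10-C1 at the transition state of the trifluoromethyl member, 2.52 Å, is longer than C7-C3, 2.41 Å, and at the transition state of the trifluoromethyl member, C7-C3 and C10-C1 are about equally far along. Within the isopropyl member, C10-C1 at the transition state of the isopropyl member, 2.47 Å, is longer than C7-C3, 2.30 Å. On the position of the saddle point, the transition state is early in both members. For the ends of the two paths, the reaction energy in electronic energy between the separate, relaxed molecules of the two sides at ωB97M-V/def2-TZVP//B3LYP-D3(BJ)/def2-SVP in the gas phase for the trifluoromethyl member, -82.7 kcal/mol, is lower than that for the isopropyl member, -74.7 kcal/mol.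

Does the C7-C3 distance at the transition state go along with the barrier here?

In this pair the lower barrier in electronic energy above the separated molecules at ωB97M-V/def2-TZVP//B3LYP-D3(BJ)/def2-SVP in the gas phase goes with the longer C7-C3 distance at the transition state.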